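How much does the barrier of this step depend on the kind of calculation, and what do I allow for on the next step of its class?

In the reaction as drawn, `Cl[c:1]1o[cH:9][cH:5][cH:2]1.CN(C)C(=O)[CH:6]=[CH2:4]>>CN(C)C(=O)[C@H:6]1[C@:1]2(Cl)O[C@@H:9]([CH:5]=[CH:2]2)[CH2:4]1`, the bonds that have to be made are C1-C6 and C9-C4. As drawn, from left to right, this step is a Diels-Alder reaction.

The left-hand molecule is a furan, a five-membered ring of C1, C2, C5, C9 and one oxygen. As drawn, its double bonds are C1-C2 and C5-C9, joined through the single bond C2-C5, and the oxygen links the two outer carbons, C1 and C9. C1 carries the chlorine, while C2, C5 and C9 each carry one hydrogen. The other molecule is an acrylamide. Its double bond is C6-C4, where C4 is a methylene end and C6 carries one hydrogen and the dimethylamide group. The drawing pairs the chlorine-bearing C1 with the amide-bearing C6, and C9 with the methylene end C4.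

Four further bonds change their order, and none breaks outright. C1-C2 drops to a single bond, C5-C9 drops to a single bond, C6-C4 drops to a single bond, and C2-C5 rises to a double bond. At the saddle point the reacting atoms form a ring of six atoms, and the transition state is endo, with the amide carbonyl group s-cis to the C6-C4 double bond.

New in the product is a carbocycle of six members, C1, C2, C5, C9, C4 and C6, bridged by the oxygen between C1 and C9. C1 now bears chlorine, oxygen, C2 and C6, and C9 bears hydrogen, oxygen, C5 and C4.

On geometries from B3LYP-D3(BJ)/def2-SVP throughout: electronic energies in the gas phase, with barriers from the separated molecules. From B3LYP/def2-SVP to B3LYP-D3(BJ)/def2-SVP this step's barrier goes from 21.6 kcal/mol to 11.4 kcal/mol: by -10.2 kcal/mol. The class's own record, 3,831 steps computed alike: a median move of -10.5 kcal/mol, eight of ten from -12.3 kcal/mol to -9.0 kcal/mol: this step lies inside that span. The barrier at B3LYP/def2-SVP with the class's median added came within 1.8 kcal/mol of the barrier at B3LYP-D3(BJ)/def2-SVP in eight of ten or more of these steps: allow for as much on a next step of the class. This step's own sum, 11.1 kcal/mol, misses its barrier at B3LYP-D3(BJ)/def2-SVP by 0.3 kcal/mol: within the allowance.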